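The bonds to be made and broken are read from the labelled step `CCOc1cc[n:3][c:7]([N:1]=[N+:8]=[N-:6])c1>>CCOc1cc[n:3]2[c:7](c1)[n:1][n:8][n:6]2`. As drawn, from left to right, this step is an azide-tetrazole ring closure.

N3-N6 is the one bond to be made, and the drawing has none to be broken. The reactant is a pyridine with two substituents: an azide chain on C7, the ring carbon bonded to the ring nitrogen N3, and an ethoxy group on the ring carbon para to N3. One ring carbon carrying a hydrogen separates C7 from the carbon that bears the ethoxy group. N3 carries no substituent: its two neighbours are C7 and a ring carbon with a hydrogen. The azide chain runs from C7 through N1 and N8 to the terminal atom N6, which is bonded to N8 alone. As drawn, the chain has cumulated double bonds, with a formal positive charge on N8 and a formal negative charge on N6. The new bond joins this chain end to the ring nitrogen next to the carbon that holds the chain.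

The product is an isomer of the reactant. What is new in it is a five-membered ring of four nitrogens and one carbon, fused to the pyridine ring. N3 and C7 belong to both rings. N3 now has N6 as a third neighbour, N6 is bonded to both N3 and N8, and both formal charges are gone. C7-N1, drawn single in the azide, gains double-bond character. N8-N6 lies in the new ring, and the ethoxy group stays on its carbon outside that ring.

Electronic energies in the gas phase, barriers from the reactant at its lowest located minimum; both levels on geometries from B3LYP-D3(BJ)/def2-SVP. At B3LYP/def2-SVP this step's barrier is 22.2 kcal/mol, at B3LYP-D3(BJ)/def2-SVP 20.9 kcal/mol: a move by -1.3 kcal/mol. Among the 355 steps of its class computed alike the median move is -0.6 kcal/mol; between -1.0 kcal/mol and -0.5 kcal/mol lie eight of ten: this step lies under the lower end of that span. The barrier at B3LYP/def2-SVP with the class's median added came within 0.4 kcal/mol of the barrier at B3LYP-D3(BJ)/def2-SVP in eight of ten or more of these steps: allow for as much on a next step of the class. Tried on this step: 21.6 kcal/mol expected, 20.9 kcal/mol found at B3LYP-D3(BJ)/def2-SVP: off by 0.7 kcal/mol, outside the allowance.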